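The forecaster's first thought on `C[C:7]1=[N+:9]([O-:3])CCC1.C[C:8]#[C:2]c1ccoc1>>C[C@:7]12CCC[N:9]1[O:3][C:8](C)=[C:2]2c1ccoc1` was that C7 would become a quaternary centre. As drawn, from left to right, this step is a 1,3-dipolar cycloaddition of a nitrone to an alkyne. Partner A is `C[C:7]1=[N+:9]([O-:3])CCC1`, which bears O3, C7 and N9, and partner B is `C[C:8]#[C:2]c1ccoc1`, which bears C2 and C8. Read from the drawing, C7 in partner A carries a methyl group and stands in a five-membered ring with N9, and O3 is bonded to N9. In partner B, C2 carries the furan ring and C8 carries a methyl group. Two bonds form, C7-C2 and O3-C8, while C7-N9 drops to a single bond and C2-C8 drops to a double bond. The new ring of the product holds C7, C2, C8, O3 and N9.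

From here the forecaster reasoned toward a barrier, two lengths and the look of the saddle point. The forecaster reasoned that the methyl group on C7 would hold the incoming carbon at a somewhat greater distance. It expected the same methyl group to raise the barrier a little. The forecaster judged this nitrone to be stabilised and less reactive than one with a hydrogen on C7. It reasoned from these points to a single figure for the barrier. The forecaster mistook C7 for the nucleophilic end, which in a nitrone is the oxygen. It pictured C2 as the better acceptor end of the alkyne, because the furan ring would be conjugated with the triple bond, but this was probably a mistake too, since such conjugation usually makes the far carbon, C8, the better acceptor. On those premises, C7-C2 should be the tighter contact at the transition state, and O3-C8 should be a bit longer. The forecaster expected an early transition state because the product should lie much lower in energy than the reactants and the forming bonds should still be long.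

Now to the calculation. What follows is enthalpy at ωB97M-V/def2-TZVP on geometries from B3LYP-D3(BJ)/def2-SVP in the gas phase, with each barrier counted from the separated molecules, wherever nothing else is named. The frontier orbitals of the separated molecules open the account. Partner A has the HOMO of partner A at -5.5 eV at B3LYP-D3(BJ)/def2-SVP and the LUMO of partner A at -0.2 eV at B3LYP-D3(BJ)/def2-SVP. Partner B has the HOMO of partner B at -6.1 eV at B3LYP-D3(BJ)/def2-SVP and the LUMO of partner B at -0.3 eV at B3LYP-D3(BJ)/def2-SVP. Across the two partners, the gap from the HOMO of partner B to the LUMO of partner A at B3LYP-D3(BJ)/def2-SVP, 5.8 eV, is larger than the gap from the HOMO of partner A to the LUMO of partner B at B3LYP-D3(BJ)/def2-SVP, 5.2 eV.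

The energy of the saddle point can be divided into a cost of shape and a return from contact. The 16.4 kcal/mol of electronic energy to distort partner A, the 14.4 kcal/mol of electronic energy to distort partner B and the electronic interaction energy of -21.1 kcal/mol between them add up to the barrier of 9.7 kcal/mol in electronic energy above the separated molecules at B3LYP-D3(BJ)/def2-SVP in the gas phase. Two media can be set beside the gas phase for this same quantity. At B3LYP-D3(BJ)/def2-SVP, in electronic energy, the SMD (solvation model based on density) continuum model of toluene in place of the gas phase raises the barrier, counted from the separated molecules, by 3.9 kcal/mol. At B3LYP-D3(BJ)/def2-SVP, in electronic energy, the SMD (solvation model based on density) continuum model of acetonitrile in place of the gas phase raises the barrier, counted from the separated molecules, by 5.2 kcal/mol.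

The far end of the step comes next, and the product stands at a reaction energy that comes to -44.8 kcal/mol in enthalpy between the separate, relaxed molecules of the two sides at ωB97M-V/def2-TZVP//B3LYP-D3(BJ)/def2-SVP in the gas phase. That leaves the height of the saddle point itself, where one set of structures, the saddle point and the minima on both sides as optimised at B3LYP-D3(BJ)/def2-SVP, gives a barrier in enthalpy above the separated molecules in the gas phase of 10.2 kcal/mol at B3LYP-D3(BJ)/def2-SVP, 21.0 kcal/mol at B3LYP/6-31G(d), 12.0 kcal/mol at M06-2X/6-31G(d), 9.1 kcal/mol at PBE0-D3(BJ)/def2-SVP and 14.1 kcal/mol at ωB97M-V/def2-TZVP. The blind forecast of 16.0 kcal/mol for the barrier in enthalpy above the separated molecules at ωB97M-V/def2-TZVP//B3LYP-D3(BJ)/def2-SVP in the gas phase was 1.9 kcal/mol too high, which counts as a hit.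

The geometry of the saddle point is the next question. The optimised structure has C7-C2 measuring 2.26 Å at the transition state. The forecast of 2.22 Å for C7-C2 was 0.04 Å too short, which counts as a hit. The carbon-oxygen contact appears as O3-C8 measuring 1.99 Å. The forecast of 2.35 Å for O3-C8 was 0.36 Å too long. For comparison, the finished ring has C7-C2 measuring 1.52 Å at the product end of the path and O3-C8 measuring 1.36 Å.

Distances alone leave the electronic state of these bonds open, and the bond orders are of Wiberg's kind, in the IAO basis and the charges are IAO charges, at B3LYP-D3(BJ)/def2-SVP. The two new bonds appear as C7-C2 with a bond order of 0.30 at the transition state and O3-C8 with a bond order of 0.37. Beside them stand C7-N9 with a bond order of 1.34, C2-C8 with a bond order of 2.33 and N9-O3 with a bond order of 1.19. The atoms of the new ring can be read in pairs of charges. The oxygen O3 carries -0.54 e on O3 at the reactant end of the path and -0.43 e on O3 at the transition state. Its carbon partner C8 carries -0.02 e on C8 at the reactant end of the path and 0.05 e on C8 at the transition state. The other pair reads in the same way, with 0.07 e on C7 at the reactant end of the path and 0.13 e on C7 at the transition state, then -0.10 e on C2 at the reactant end of the path and -0.15 e on C2 at the transition state.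

What remains is the course of the path and the position of the saddle point on it. Along the path the bonds change in one stage. C7-C2 has made 30% of its change in bond order at the transition state, and O3-C8 has made 35% of its change in bond order. O3-C8 and C7-C2 are about equally far along at the transition state. The two forming bonds have made 33% of their change in bond order on average at the transition state. The blind forecast that the transition state would be early holds: the saddle point is early.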